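Start where nothing has changed yet and take stock of what is drawn. One reactant is `CC(=O)/[CH:7]=[N+:9](/C)[O-:5]`: C7 is double-bonded to N9, N9 carries a methyl group and the formal positive charge, and O5 on N9 carries the formal negative charge. An acetyl group stands on C7. The other reactant is `N#CC[CH:8]=[CH2:4]`, in which C8 and the methylene end C4 share a double bond and C8 bears the cyanomethyl group. The product is `CC(=O)[C@@H:7]1[N:9](C)[O:5][CH2:4][C@@H:8]1CC#N`, a ring of five atoms as drawn.

What must happen to get from one side to the other? C7-C8 forms and O5-C4 forms. C7-N9 drops to a single bond, and C8-C4 drops to a single bond. The reacting atoms form a ring of five atoms at the transition state, which has the exo shape, with the acetyl carbonyl group s-trans to the reacting C7-N9 double bond.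

A drawing says which bonds change, and there it stops. How high is the climb? Where on the path does its top lie? How far have the two new bonds come there? Does the path run through one stage or through several?

Each of these needs a convention stated once. For the energies, what follows is electronic energy at B3LYP-D3(BJ)/def2-SVP in the gas phase wherever nothing else is named, with each barrier counted from the complex of the two partners. For the bonds, the bond orders are of Wiberg's kind, in the IAO basis and the charges are IAO charges.

The place to look is the gap between C7 and C8 and the gap between O5 and C4, taken at a point in the middle of the stretch: at 49% of the stretch of the path in which the bonds change the electronic energy at B3LYP-D3(BJ)/def2-SVP in the gas phase is 15.9 kcal/mol above the complex of the two partners, with C7-C8 at 2.27 Å (bond order 0.32), O5-C4 at 2.05 Å (0.37).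

Is that point the top itself? According to the calculation, the transition state lies at 53% of the stretch of the path in which the bonds change. The climb then comes out as a barrier of 16.0 kcal/mol in electronic energy above the complex of the two partners at B3LYP-D3(BJ)/def2-SVP in the gas phase. A sceptic asks for a second opinion on the same geometry, and it is a barrier of 18.7 kcal/mol in electronic energy above the complex of the two partners at ωB97M-V/def2-TZVP//B3LYP-D3(BJ)/def2-SVP in the gas phase.

How should that saddle point be placed between reactants and product? Judged by how far the bond changes have come, the transition state is central.

Next, the two new bonds against each other at the top. In the computed bond orders, O5-C4 and C7-C8 are about equally far along at the transition state. Where does each pass the midpoint of its own change? C7-C8 reaches half of its change at 61% of the stretch of the path in which the bonds change, and O5-C4 reaches half of its change at 57% of that stretch.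

Is there any stop on the way? The path has a single stage.

What remains is the product end, where the same two gaps and the energy are worth one more look: at 97% of the stretch of the path in which the bonds change the electronic energy at B3LYP-D3(BJ)/def2-SVP in the gas phase is 10.5 kcal/mol below the complex of the two partners, with C7-C8 at 1.71 Å (bond order 0.87), O5-C4 at 1.52 Å (0.90).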